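The bonds to break in `CCO[C:11]1=[CH:7][C@H:8]2[CH2:5][CH2:9][C@@H:1]1[C:4](C#N)=[C:6]2C#N>>CCO[c:11]1[cH:7][cH:8][c:6](C#N)[c:4](C#N)[cH:1]1.[CH2:5]=[CH2:9]` are C8-C5 and C1-C9, and no pair of atoms gets a bond it lacks on the left. The step drawn here, read from left to right, is a retro-Diels-Alder loss of an alkene from a bicyclooctadiene to an arene.

Left side: one molecule, `CCO[C:11]1=[CH:7][C@H:8]2[CH2:5][CH2:9][C@@H:1]1[C:4](C#N)=[C:6]2C#N`, with C8 and C1 as its bridgeheads. Three bridges run between them: the methylene carbons C5 and C9, the alkene carbons C7 and C11, and the alkene carbons C6 and C4. Each bridgehead carries one hydrogen and is a stereocentre as drawn. C5 and C9 carry two hydrogens each and no other group. C11 bears an ethoxy group, and C4 and C6 bear one cyano group each.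

Right side: two molecules. `CCO[c:11]1[cH:7][cH:8][c:6](C#N)[c:4](C#N)[cH:1]1` is a benzene ring with three substituents, and its six-membered ring is the one on the left that runs through the two alkene bridges and both bridgeheads. The ethoxy group on C11 stands para to the cyano group on C6 and meta to the cyano group on C4, and the two cyano groups are ortho to each other. `[CH2:5]=[CH2:9]` is ethene, built from C5 and C9.

Bond by bond: C9-C5 rises to a double bond. C8-C7, C8-C6, C11-C1 and C1-C4 gain double-bond character. C7-C11 and C4-C6, drawn double in the reactant, give up double-bond character and become ring bonds of the arene. C8 and C1 are stereocentres on the left only.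

A reaction energy here is the product side's energy less the reactant side's, taken between the separate, relaxed molecules of the two sides; in this class one molecule becomes two; everything here is at B3LYP-D3(BJ)/def2-SVP in the gas phase, the geometries and harmonic frequencies too. For this step the calculation gives a reaction energy of 3.8 kcal/mol in electronic energy and of -1.0 kcal/mol with zero-point energy: its correction is -4.8 kcal/mol. Splitting one molecule into two turns some vibrations into free motion; each vibration holds zero-point energy even at absolute zero, and the product side carries less of that energy. Whatever the class, over 8,144 computed steps in which one molecule becomes two, the largest with 24 non-hydrogen atoms, around a median of -3.8 kcal/mol, four in five of the corrections lie from -5.0 kcal/mol to -2.4 kcal/mol; for any such step of a class not counted here: take 3.8 kcal/mol off its electronic reaction energy; margin 1.4 kcal/mol. In this one class 149 steps are counted: median correction -4.4 kcal/mol, four fifths of them between -4.9 kcal/mol and -3.6 kcal/mol; this step's own correction lies inside that range. To estimate the reaction energy with zero-point energy of a further step of this class, take 4.4 kcal/mol off its electronic reaction energy and allow 0.8 kcal/mol (how far that range reaches from its median); the margins told here describe the correction's spread, not the reaction energy's accuracy. Worked on this step, the rule by the count of molecules gives 0.0 kcal/mol; computed: -1.0 kcal/mol; 1.0 kcal/mol apart, inside the count's margin of 1.4 kcal/mol. By the class's rule the estimate is 3.8 kcal/mol less 4.4 kcal/mol, or -0.6 kcal/mol: a gap of 0.4 kcal/mol to the computed -1.0 kcal/mol, inside that rule's margin of 0.8 kcal/mol; the nearer estimate is the class's.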